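Student: In `N[C:9]1=[N:5][CH:2]=[CH:6]C1>>N[C:9]12C[CH:6]1[CH:2]=[N:5]2` a new ring closes across the old one; where along the path does that happen, and how high is the climb?

Tutor: Begin with the ring of three atoms that the reaction closes. It is made of C9, C6 and the unlabelled methylene carbon that sits between them. In the reactant `N[C:9]1=[N:5][CH:2]=[CH:6]C1` that methylene carbon is already bonded to both C9 and C6, so a single new link is enough to close a three-membered ring. That link is C9-C6, and it forms. Now read what else the drawing demands. C9 carries the amino group and is drawn with a double bond to N5. In the product `N[C:9]12C[CH:6]1[CH:2]=[N:5]2` C9 has four single bonds, so C9-N5 drops to a single bond. C6 is drawn with a double bond to C2, and C2-C6 drops to a single bond as well. Between them, C2-N5 rises to a double bond. The product is thus a bicycle, in which C9 and C6 are shared by the small ring and by a ring that also holds C2 and N5.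

That leaves questions which the drawings cannot settle. How long is C9-C6 at different places on the way? Where does the transition state lie? How high is the barrier?

Two conventions are needed. On how bonding is counted, the bond orders are of Wiberg's kind, in the IAO basis. On the energies, unless something else is named, an energy here is an electronic energy at B3LYP-D3(BJ)/def2-SVP in the gas phase, and a barrier is counted from the minimum at the reactant end of the path.

Now walk from the reactant end, and keep your eye on the distance between C9 and C6 and on the bond order that goes with it. In the calculation, 25% into the stretch of the path in which the bonds change, the electronic energy at B3LYP-D3(BJ)/def2-SVP in the gas phase stands at 65.9 kcal/mol above the minimum at the reactant end of the path; C9-C6 is 1.90 Å long (bond order 0.33).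

Next, ask where the top of the path stands. The computed path has its answer: the transition state lies at 46% of the stretch of the path in which the bonds change. As a description of the saddle point, judged by how far the bond changes have come, the transition state is central. The height of that top is a barrier in electronic energy above the minimum at the reactant end of the path at B3LYP-D3(BJ)/def2-SVP in the gas phase that comes to 67.6 kcal/mol. On the same geometries, a second treatment of the energy yields a barrier in electronic energy above the minimum at the reactant end of the path at ωB97M-V/def2-TZVP//B3LYP-D3(BJ)/def2-SVP in the gas phase that comes to 65.0 kcal/mol.

You may also ask whether the path pauses anywhere between its two ends. On this, the path runs in one stage.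

Finally, look at the same pair of atoms close to the product end, where the small ring is the thing to inspect. There, 97% into the stretch of the path in which the bonds change, the electronic energy at B3LYP-D3(BJ)/def2-SVP in the gas phase stands at 62.8 kcal/mol above the minimum at the reactant end of the path; C9-C6 is 1.58 Å long (bond order 0.83).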